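The step as drawn is `C=C(C)[C@@H]1CC[C@]2(C1)[C@H](C)C[C@H](O)C[C@@H]2/[CH:5]=[N:6]/c1ccc(F)cc1.O=[C:8]([C@@H]1CCC[N:10]1[C:9]1=[CH:1]CCCC1)[OH:2]>>C=C(C)[C@@H]1CC[C@]2(C1)[C@H](C)C[C@H](O)C[C@@H]2[C@@H:5]([NH:6]c1ccc(F)cc1)[C@H:1]1CCCC/[C:9]1=[N+:10]1\CCC[C@H]1[C:8](=O)[O-:2]`. In the substrate, the imine carbon C5 bears one hydrogen and a ring carbon, and that ring carbon is bonded to the spiro carbon. The imine nitrogen N6 carries the fluorophenyl group. In the cyclohexanone proline enamine, N10 is the nitrogen of the proline ring and is bonded to C9 of the cyclohexene ring. C9 carries a double bond to C1, which bears one hydrogen. The carboxylic acid stands on the ring carbon next to N10, with H2 on O2. OrbMol v2, a neural network potential, gave the numbers.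

In kind, the step is an addition of a proline enamine to an imine.

Which bonds have to change? C5-C1 and N6-H2 form, and H2-O2 breaks. C9-C1 drops to a single bond, and N10-C9 rises to a double bond. C5-N6 drops to a single bond, and O2-C8 gains double-bond character. In the product, N10 bears a positive charge and O2 a negative one.

What would one expect of the transition state? The forecaster reasoned that protonation of N6 should be advanced because that would make C5 electrophilic. It expected H2 to sit closer to N6 than to O2. The forecaster expected N6-H2 to be only modestly longer than a normal bond to nitrogen. The forecaster judged that C5-C1 should be clearly partial.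

And what should set the barrier? The forecaster argued that bringing two molecules together should cost free energy. It expected the spiro centre near C5 to hinder the approach of the cyclohexene ring. It reasoned that poorly stabilised separated charges should add to the barrier as well.

How long are the three bonds in the calculation? The saddle point shows C5-C1 at 2.45 Å and N6-H2 at 1.07 Å and H2-O2 at 1.57 Å at the transition state. On the carbon-carbon distance, the forecast of 2.05 Å for C5-C1 turned out 0.40 Å too short. The forecast of 1.15 Å for N6-H2 turned out 0.08 Å too long, which counts as a hit. For comparison, the reactant has H2-O2 measuring 0.98 Å at the reactant end of the path. The product has C5-C1 measuring 1.59 Å at the product end of the path and N6-H2 measuring 1.02 Å.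

What do the electrons do at the saddle point? The Wiberg bond orders come from GFN2-xTB. The bonds drawn as forming or breaking have a bond order of 0.21 for C5-C1 at the transition state, a bond order of 0.75 for N6-H2 and a bond order of 0.12 for H2-O2. Within the enamine unit, the transition state shows a bond order of 1.51 for C9-C1 and a bond order of 1.28 for N10-C9. For the imine and the acid group, it shows a bond order of 1.49 for C5-N6 and a bond order of 1.40 for O2-C8.

How high is the barrier? The zero is the separated molecules, the scale gas-phase free energy (Grimme, 1 M), where nothing else is named. The calculation arrives at a barrier that comes to 16.6 kcal/mol. Only one starting conformer was followed. The blind forecast of 21.0 kcal/mol for the barrier turned out 4.4 kcal/mol too high. For this class the saddle point is lowered by three tenths of a kcal/mol to match DFT.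

Where does the step finish? The two sides differ by a reaction energy of -0.3 kcal/mol between the separate, relaxed molecules of the two sides. The potential was trained on ωB97M-V/def2-TZVPD.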